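Student: How far apart do two calculations put the barrier of a step like this one, and what do I allow for on the next step of its kind?

Tutor: Begin with the drawing, where a cyano group sits on a ring carbon: `C1=CC[CH:3]([C:6]#[N:2])C1>>C1=CC[CH:3]([N+:2]#[C-:6])C1`. A carbon-nitrogen bond forms and a carbon-carbon bond breaks: this pattern the step shares with the other members of its class, steps that start from one molecule, all from two public data sets, all recomputed alike. Membership goes by the changing bonds and by which of them share an atom, not by what else the molecule bears; the largest member has 10 non-hydrogen atoms. The reactant is a cyclopentene, a five-membered ring of carbon atoms with one double bond, and it carries the cyano group on C3. C3 holds one hydrogen, and each of its two ring neighbours is a methylene group; each methylene group leads on to one carbon of the double bond, which lies opposite C3. C6 is the cyano carbon, joined to C3 by a single bond and to N2 by a triple bond. N2 is the end of the group, bonded to C6 alone, and the reactant has no formal charges. At C3, C6-C3 breaks and N2-C3 forms. In the product C3 bears an isocyano group through N2, which carries a formal positive charge, and C6, now bonded to N2 alone, carries a formal negative charge. The geometries come from B3LYP-D3(BJ)/def2-SVP; the barriers, electronic energies in the gas phase, count from the minimum at the reactant end of the path. At B3LYP/def2-SVP this step's barrier is 64.7 kcal/mol, at B3LYP-D3(BJ)/def2-SVP 64.1 kcal/mol: a move by -0.6 kcal/mol. That move has a median of -0.3 kcal/mol in its class (297 steps computed alike) and runs from -1.0 kcal/mol to +0.4 kcal/mol in eight of ten: this step lies inside that span. A small median move, -0.3 kcal/mol: the allowance is what to mind; the barrier at B3LYP-D3(BJ)/def2-SVP of a next step computed alike is estimated by its barrier at B3LYP/def2-SVP with the class's median added, give or take 0.7 kcal/mol: of the steps counted, eight of ten or more bear that out. This step's own barriers, 64.7 kcal/mol at B3LYP/def2-SVP and 64.1 kcal/mol at B3LYP-D3(BJ)/def2-SVP, differ by 0.6 kcal/mol; with the median added the sum reads 64.4 kcal/mol and misses by 0.3 kcal/mol: within the allowance. This step is one of the 297 steps counted.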